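`O[CH2:6][NH:5][NH:7][N:8]=[O:1]`

Student: If a paper quotes one barrier for this rearrangement, how high is that barrier at the other levels on the same structures?

Tutor: Start with the bonds, and only then ask for energies. C6-O1 forms and C6-N5 breaks. That is the whole of the making and breaking in `O[CH2:6][NH:5][NH:7][N:8]=[O:1]>>O[CH2:6][O:1]/[N:8]=[NH+:7]\[NH-:5]`.

Read the reactant `O[CH2:6][NH:5][NH:7][N:8]=[O:1]` as a chain. The methylene carbon C6 carries a hydroxyl group and is bonded to N5. N5 is bonded to N7, N7 to N8, and N8 bears the terminal oxygen O1 by a double bond. So C6 and O1 stand at the two ends of a run of five atoms, and the carbon is handed from the nitrogen end to the oxygen end. At the saddle point the reacting atoms form a ring of five atoms.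

Now look at the product `O[CH2:6][O:1]/[N:8]=[NH+:7]\[NH-:5]`. C6 is held by two oxygens, its hydroxyl group and O1. N8-O1 drops to a single bond. N8 and N7 are now drawn with a double bond between them, N7 has a formal positive charge, and N5, freed of its carbon, has a formal negative charge. The reactant is drawn with no formal charges at all.

The saddle point and the minima on both sides of it were optimised at B3LYP-D3(BJ)/def2-SVP; each further level is a single point on those structures. Two questions are open. How high is the climb to the saddle point at the level of the geometries? And what does each of the two other levels make of it?

A convention comes before any energy: unless something else is named, an energy here is an electronic energy at B3LYP-D3(BJ)/def2-SVP in the gas phase, and a barrier is counted from the minimum at the reactant end of the path.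

For the climb, the barrier in electronic energy above the minimum at the reactant end of the path in the gas phase, always with the saddle point and the minima on both sides as optimised at B3LYP-D3(BJ)/def2-SVP, comes to 61.7 kcal/mol at B3LYP-D3(BJ)/def2-SVP, 67.7 kcal/mol at M06-2X/def2-TZVP and 66.5 kcal/mol at ωB97M-V/def2-TZVP.

Take the two other levels one by one, each against the level of the geometries. In electronic energy in the gas phase, the change from B3LYP-D3(BJ)/def2-SVP to M06-2X/def2-TZVP//B3LYP-D3(BJ)/def2-SVP raises the barrier, counted from the minimum at the reactant end of the path, by 6.0 kcal/mol. In electronic energy in the gas phase, the change from B3LYP-D3(BJ)/def2-SVP to ωB97M-V/def2-TZVP//B3LYP-D3(BJ)/def2-SVP raises the barrier, counted from the minimum at the reactant end of the path, by 4.7 kcal/mol.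

What about the energy of the charge-separated product against the reactant? The level of the geometries yields a 29.6 kcal/mol reaction energy in electronic energy between the minima at the two ends of the path at B3LYP-D3(BJ)/def2-SVP in the gas phase. Next stands a 27.2 kcal/mol reaction energy in electronic energy between the minima at the two ends of the path at M06-2X/def2-TZVP//B3LYP-D3(BJ)/def2-SVP in the gas phase. The remaining level returns a 29.0 kcal/mol reaction energy in electronic energy between the minima at the two ends of the path at ωB97M-V/def2-TZVP//B3LYP-D3(BJ)/def2-SVP in the gas phase.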